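`C[C:1](C)=[N+:2]=[N-:9].C[C:6]([N+](=O)[O-])=[CH2:8]`

Look at the two drawings before any numbers. The diazo compound `C[C:1](C)=[N+:2]=[N-:9]` is the same in both reactions: C1 carries two methyl groups and is joined through N2 to the end nitrogen N9. The alkene has a bare methylene end, C8, and a substituted end, C6, and C6 carries one methyl group in both partners. The second group on C6 is the one change: a nitro group in `[CH2:8]=[C:6](C)[N+](=O)[O-]`, the nitro member, and a methyl group in `[CH2:8]=[C:6](C)C`, the methyl member. Two bonds form, C1-C8 and N9-C6, and they close a five-membered ring. The varied group sits directly on C6, an atom that gains a bond.

From these structures alone the forecaster reasoned that a methyl group on C6 would leave the alkene a poor partner for the diazo compound. It reasoned that a nitro group on C6 would lower the alkene's empty orbital and would stabilize negative charge building up at C6. The forecaster expected the nitro member to have the lower barrier and guessed a figure for the gap between the two.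

What follows is electronic energy at ωB97M-V/def2-TZVP on geometries from B3LYP-D3(BJ)/def2-SVP in the gas phase wherever nothing else is named, with each barrier counted from the separated molecules. The blind forecast that the nitro member would have the lower barrier holds: the barrier in electronic energy above the separated molecules at ωB97M-V/def2-TZVP//B3LYP-D3(BJ)/def2-SVP in the gas phase for the methyl member, 13.6 kcal/mol, is higher than that for the nitro member, 3.6 kcal/mol. As for the size of the difference, the blind forecast of 7.0 kcal/mol for the gap by which the nitro member would lie below the other, both barriers taken in electronic energy above the separated molecules at ωB97M-V/def2-TZVP//B3LYP-D3(BJ)/def2-SVP in the gas phase, came out 3.0 kcal/mol too small. In the calculation, the barrier in electronic energy above the separated molecules at ωB97M-V/def2-TZVP//B3LYP-D3(BJ)/def2-SVP in the gas phase of the nitro member lies 10.0 kcal/mol below that of the methyl member.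

With the barriers in hand, turn to the two transition states and the bonds that form there. Bond orders are Wiberg bond orders in the IAO basis, at B3LYP-D3(BJ)/def2-SVP. The varied group stands on C6. The bond to ask about next is N9-C6, where N9-C6 at the transition state of the methyl member, 2.31 Å, is shorter than that bond at the transition state of the nitro member, 2.45 Å. The other new bond joins C1 to the methylene end, and there C1-C8 at the transition state of the methyl member, 2.26 Å, is longer than that bond at the transition state of the nitro member, 2.18 Å. Within the nitro member, at the transition state of the nitro member, C1-C8 is further along than N9-C6. How evenly do the two bonds change in each member? The synchronicity at the transition state of the nitro member, 0.68, is smaller than that at the transition state of the methyl member, 0.90. How far have the two bonds come by that point? The mean share of their change in bond order that the two forming bonds have made at the transition state of the methyl member, 30%, and that at the transition state of the nitro member, 28%, are about the same. On where each saddle point stands along the path, the transition state is early in both members.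

Then the end of the step. Each reaction closes to its ring, `CC1(C)C[C@](C)([N+](=O)[O-])N=N1` from the nitro partner and `CC1(C)CC(C)(C)N=N1` from the methyl partner. The reaction energy in electronic energy between the separate, relaxed molecules of the two sides at ωB97M-V/def2-TZVP//B3LYP-D3(BJ)/def2-SVP in the gas phase for the methyl member, -43.8 kcal/mol, and that for the nitro member, -43.6 kcal/mol, are about the same.

Which way does the N9-C6 distance at the transition state go with the barrier in this pair?

In this pair the lower barrier in electronic energy above the separated molecules at ωB97M-V/def2-TZVP//B3LYP-D3(BJ)/def2-SVP in the gas phase goes with the longer N9-C6 distance at the transition state.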